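`C[c:4]1[n:5][cH:9][cH:7][n:2][n:3]1.CO[C:1](C)=[CH2:6]>>CO[C@@:1]1(C)[C@H:7]2[CH:9]=[N:5][C@:4](C)([N:3]=[N:2]2)[CH2:6]1`

`C[c:4]1[n:5][cH:9][cH:7][n:2][n:3]1.C[C:1](C)=[CH2:6]>>C[C@:4]12[N:5]=[CH:9][C@H:7]([N:2]=[N:3]1)[C:1](C)(C)[CH2:6]2`

One class holds both reactions shown: taken from left to right as drawn, either one is a Diels-Alder reaction of an azine with an alkene or allene.

The methoxy member and the methyl member share one left-hand partner: a six-membered ring of C4, N5, C9, C7, N2 and N3, with a methyl group on C4. The other molecule on the left-hand side of each reaction is an alkene with the double bond C6-C1, in which C6 is a methylene end and C1 bears a methyl group and the group that varies. On the right-hand side of each reaction stands one bicyclic molecule, with C4 and C7 as bridgeheads joined by three two-atom bridges: N5 and C9, N3 and N2, C6 and C1. Two bonds form, C4-C6 and C7-C1, and no connection between labelled atoms breaks. C6-C1 drops to a single bond, as do C4-N3, N2-C7, C4-N5 and C9-C7 of the ring; N3-N2 and N5-C9 rise to double bonds. The changed group is a substituent on C1: methoxy in the methoxy member, methyl in the methyl member. On both sides it sits on C1, an atom whose bonds change; on the right-hand side that atom is bonded to C7 and C6.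

Both reaction energies are defined alike: the difference between the separate, relaxed molecules of the two sides, with the left-hand side subtracted; only the level changes; the reaction energies stay electronic and in the gas phase; lower means more negative or less positive, and a lower member is named only where the two differ by more than 1.0 kcal/mol; reactants and products keep the structures optimised at B3LYP-D3(BJ)/def2-SVP, at whichever level their energy is computed.

At B3LYP-D3(BJ)/def2-SVP the reaction energy of the methoxy member is -7.5 kcal/mol and that of the methyl member -12.5 kcal/mol: the methyl member is lower in reaction energy by 5.0 kcal/mol.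

For the reaction energy at B3LYP-D3(BJ)/def2-TZVP the calculation returns -1.8 kcal/mol for the methoxy member and -6.9 kcal/mol for the methyl member: a difference of 5.1 kcal/mol, and the methyl member lies lower.

Subtracting the methoxy member's reaction energy from the methyl member's gives the energy of a formal exchange: the methyl member's reaction forwards, the methoxy member's backwards.

On going from B3LYP-D3(BJ)/def2-SVP to B3LYP-D3(BJ)/def2-TZVP the reaction energy of the methoxy member shifts by +5.7 kcal/mol, the one of the methyl member by +5.6 kcal/mol; the difference was -5.0 kcal/mol and becomes -5.1 kcal/mol: a change of 0.1 kcal/mol.

The count for this class covers 319 pairs built from 277 reactions: signs aside, the median is 5.9 kcal/mol for a reaction energy's shift and 0.6 kcal/mol for a difference's change, and 1.2 kcal/mol bounds the change in eight pairs out of ten; 233 pairs can be ranked at B3LYP-D3(BJ)/def2-SVP, and at B3LYP-D3(BJ)/def2-TZVP the ranking is unchanged in 206, reversed in none and lost, as too close, in 27; the pairs counted for the class include this pair.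

In the case of one more pair from this class, the difference at B3LYP-D3(BJ)/def2-TZVP can be put equal to the one at B3LYP-D3(BJ)/def2-SVP, a rule that is off by 1.2 kcal/mol or less eight times out of ten; the lower member stays the lower in 206 of 233 pairs that can be ranked; for a single reaction energy the median shift is 5.9 kcal/mol: at least twice a difference's 0.6 kcal/mol; what is measured is the change of level, not the error of either level.

This pair: a change of 0.1 kcal/mol in the difference, within the 1.2 kcal/mol that covers eight pairs in ten; the ranking is the same both times: the methyl member lies lower at B3LYP-D3(BJ)/def2-SVP and at B3LYP-D3(BJ)/def2-TZVP.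

How often such an estimate holds was counted on some computed cases of the class; for further cases it may hold less often.

For steps of this kind the more reliable ωB97M-V/def2-TZVP puts the reaction energy about 10 kcal/mol lower than B3LYP-D3(BJ)/def2-TZVP does.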